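I begin with the drawing: `CC(=O)c1cc[c:9]([O:4]/[C:7](C(F)(F)F)=[N:5]/C)cc1>>CC(=O)c1cc[c:9]([N:5](C)[C:7](C(F)(F)F)=[O:4])cc1`

The forecaster thought that the aryl group would walk from oxygen to nitrogen.

The step drawn here, read from left to right, is a Chapman rearrangement.

I check the atoms myself. C9 is a ring carbon and carries O4. The acetyl group stands para to C9. O4 is joined to C7. C7 carries the trifluoromethyl group and a double bond to N5. N5 carries the methyl group. On the right side C9 carries N5, and C7 carries a double bond to O4. So C9-N5 forms and C9-O4 breaks. O4-C7 rises to a double bond and C7-N5 drops to a single bond. That settles the atoms.

Now I follow the forecaster toward a barrier. The forecaster expected the para acetyl group to stabilise negative charge building on the ring. It reasoned that this group would make the climb easier. The forecaster argued that the trifluoromethyl group would make N5 a weaker nucleophile. It reasoned that the same group would make O4 a better leaving group. The forecaster judged that these two effects would roughly offset. It thought that the geometry of the attack would force poor orbital overlap. The forecaster concluded that the step would be sluggish even with the acetyl group.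

Next comes the look of the saddle point. The forecaster expected the step to be strongly downhill because an amide carbonyl should be far more stable than an imidate double bond. It reasoned that this pull toward the reactant side would leave C9-N5 slightly longer than C9-O4. The forecaster expected both partial bonds to be long. It judged that the disruption of the ring would make the transition state central.

I commit to those guesses and turn to the calculation. For every energy I use one convention: barriers are counted from the reactant at its lowest located minimum; unless something else is named they are given in free energy (harmonic, 1 atm), in the gas phase, at ωB97M-V/def2-TZVP//B3LYP-D3(BJ)/def2-SVP.

The overall step carries a -19.3 kcal/mol reaction energy in free energy (harmonic, 1 atm) between the separate, relaxed molecules of the two sides at ωB97M-V/def2-TZVP//B3LYP-D3(BJ)/def2-SVP in the gas phase.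

For the climb itself, the calculation gives a barrier of 39.3 kcal/mol in free energy (harmonic, 1 atm) above the reactant at its lowest located minimum at ωB97M-V/def2-TZVP//B3LYP-D3(BJ)/def2-SVP in the gas phase. The blind forecast of 35.0 kcal/mol for the barrier in free energy (harmonic, 1 atm) above the reactant at its lowest located minimum at ωB97M-V/def2-TZVP//B3LYP-D3(BJ)/def2-SVP in the gas phase lies 4.3 kcal/mol under the calculated value.

I take the new bond now. The calculation has C9-N5 at 1.43 Å at the product end of the path, and the optimised structure has C9-N5 at 1.86 Å at the transition state. The forecast of 2.00 Å for C9-N5 is 0.14 Å longer than the calculated value and counts as a hit.

For the bond that breaks I read C9-O4 at 1.38 Å at the reactant end of the path, and next comes C9-O4 at 1.73 Å at the transition state. The forecast of 1.92 Å for C9-O4 is 0.19 Å longer than the calculated value.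

How far have the bonds come? I need one more convention here: the bond orders are of Wiberg's kind, in the IAO basis and the charges are IAO charges, at B3LYP-D3(BJ)/def2-SVP. The computed values are a bond order of 0.49 for C9-N5 at the transition state and a bond order of 0.55 for C9-O4. In the same structure I find a bond order of 1.30 for O4-C7 and a bond order of 1.59 for C7-N5.

C9-N5 has made 48% of its change in bond order, and C9-O4 has made 44% of its change in bond order. The two forming and breaking bonds have made 46% of their change in bond order on average. The pair shows a synchronicity of 0.96 at the transition state.

I look at the whole path once more. Along the path the bonds change in one stage. The blind forecast that the transition state would be central holds: the transition state is central.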